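`C[CH2:3][OH:6].C1COC(C[CH:5]=[O:1])O1>>C[CH:3]=[O:6].C1COC(C[CH2:5][OH:1])O1`

`C[CH2:3][OH:6].CC(C)(C)OC[CH:5]=[O:1]>>C[CH:3]=[O:6].CC(C)(C)OC[CH2:5][OH:1]`

The two reactions drawn here belong to one class: read from left to right, each is an uncatalysed transfer of two hydrogens from an alcohol to a carbonyl group.

The single change between the two structures lies on the aldehyde: the 1,3-dioxolan-2-yl member carries a 1,3-dioxolan-2-yl group at the position where the tert-butoxy member carries a tert-butoxy group. In both members the alcohol is ethanol, with C3 as its carbinol carbon, bearing H3, and O6 as its hydroxyl oxygen, bearing H6. The partner in both is an aldehyde whose carbonyl group is made up of C5 and O1, and C5 is bonded to a methylene carbon. The changed group is bonded to that methylene carbon, so one carbon separates it from C5; it stands not on a reacting atom but on a neighbour of one. In the 1,3-dioxolan-2-yl member the group is a five-membered ring of two oxygens and three carbons, attached through the carbon between the oxygens; in the tert-butoxy member it is an ether oxygen bound to a carbon with three methyl groups. Two bonds form, H3-C5 and H6-O1, and two break, H3-C3 and O6-H6; C3-O6 rises to a double bond and C5-O1 drops to a single bond. The products are acetaldehyde and a primary alcohol that keeps the changed group, with the former H3 on C5 and the former H6 on O1.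

The kind of energy and the medium stay the same throughout: electronic energy, in the gas phase; at 1.0 kcal/mol or less a gap counts as too close to call; each structure is the one optimised at B3LYP-D3(BJ)/def2-SVP, whatever the level of its energy; for either member a barrier is the height above the separated molecules.

The 1,3-dioxolan-2-yl member's barrier stands at 17.1 kcal/mol and the tert-butoxy member's at 16.5 kcal/mol at B3LYP-D3(BJ)/def2-SVP: the two lie 0.6 kcal/mol apart, too close to call.

At ωB97M-V/def2-TZVP the barrier is 26.4 kcal/mol for the 1,3-dioxolan-2-yl member and 25.3 kcal/mol for the tert-butoxy member: the tert-butoxy member has the lower barrier, by 1.1 kcal/mol.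

Going from B3LYP-D3(BJ)/def2-SVP to ωB97M-V/def2-TZVP, the barrier of the 1,3-dioxolan-2-yl member moves by +9.3 kcal/mol, that of the tert-butoxy member by +8.8 kcal/mol; with its sign, as the tert-butoxy member's barrier less the 1,3-dioxolan-2-yl member's, the gap reads -0.6 kcal/mol and then -1.1 kcal/mol: a move of 0.5 kcal/mol.

Among 250 counted pairs that 226 reactions of the class form, the sizes of the moves have these medians: 9.1 kcal/mol for a barrier, 0.4 kcal/mol for a gap; for eight of ten gaps the move is 0.8 kcal/mol or less; the order that is called at B3LYP-D3(BJ)/def2-SVP, in 136 pairs, stands at ωB97M-V/def2-TZVP in 101, is turned round in none and is too close to call in 35; the count takes in this pair too.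

If a further pair of this class is in question, carry the gap over from B3LYP-D3(BJ)/def2-SVP to ωB97M-V/def2-TZVP unchanged and allow 0.8 kcal/mol, which covers eight cases of ten; a single barrier is another matter: its median move, 9.1 kcal/mol, is at least twice the gap's, 0.4 kcal/mol; how true either level is lies outside these numbers.

This pair's gap moves by 0.5 kcal/mol, within the allowance of 0.8 kcal/mol; the order of the two is too close to call at B3LYP-D3(BJ)/def2-SVP and called at ωB97M-V/def2-TZVP, with the tert-butoxy member the lower.

How often such an estimate holds was counted on some computed cases of the class; for further cases it may hold less often.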